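`[H]/N=[CH:1]\[CH:9](C)[C:4](=O)[O:8]C`

I start with the ring of four atoms at the saddle point, C1, C9, C4 and O8, where the bonds change: `[H]/N=[CH:1]\[CH:9](C)[C:4](=O)[O:8]C>>C[CH:9]=[C:4]=O.[H]/N=[CH:1]\[O:8]C`. Now I read the left side. C9 carries a methyl group and one hydrogen, and it links the imine carbon C1 to the ester carbon C4. O8 is the methoxy oxygen of the ester, bonded to C4. Now the right side. O8 is bonded to C1, and C1 is still double-bonded to nitrogen. C4 keeps its double bond to oxygen and now has a double bond to C9.

I list the changes. C1-O8 forms. C9-C1 breaks. C4-O8 breaks. C9-C4 rises to a double bond. One molecule goes in and two come out, `C[CH:9]=[C:4]=O` and `[H]/N=[CH:1]\[O:8]C`. The methoxy group has gone over from C4 to C1, and the imine carbon has parted from C9.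

I have three questions. How high is the saddle point above the reactant end? What separates the two ends of the path? How far do these numbers differ from level to level?

The level is B3LYP-D3(BJ)/def2-SVP in the gas phase and the energies are given in electronic energy, unless something else is named; a barrier is counted from the minimum at the reactant end of the path. The saddle point and the minima on both sides were optimised at this level. Every other level here is a single point on those structures. I begin with the level of the geometry. For this step the calculation gives a 76.4 kcal/mol barrier in electronic energy above the minimum at the reactant end of the path at B3LYP-D3(BJ)/def2-SVP in the gas phase. The same path has a reaction energy of 32.8 kcal/mol in electronic energy between the minima at the two ends of the path at B3LYP-D3(BJ)/def2-SVP in the gas phase.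

That settles my starting values. I go on to the first single point on the same structures. What barrier comes out? This single point yields a 77.9 kcal/mol barrier in electronic energy above the minimum at the reactant end of the path at B3LYP/def2-SVP//B3LYP-D3(BJ)/def2-SVP in the gas phase. For the two ends it yields a reaction energy of 31.7 kcal/mol in electronic energy between the minima at the two ends of the path at B3LYP/def2-SVP//B3LYP-D3(BJ)/def2-SVP in the gas phase. Which way is the shift, and how large? In electronic energy in the gas phase, the change from B3LYP-D3(BJ)/def2-SVP to B3LYP/def2-SVP//B3LYP-D3(BJ)/def2-SVP raises the barrier, counted from the minimum at the reactant end of the path, by 1.5 kcal/mol.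

I now take the next single point. Again the structures stay as they were. What does this level make of the saddle point? The computed value is an 80.9 kcal/mol barrier in electronic energy above the minimum at the reactant end of the path at M06-2X/def2-TZVP//B3LYP-D3(BJ)/def2-SVP in the gas phase. Between the ends of the path stands a reaction energy of 33.0 kcal/mol in electronic energy between the minima at the two ends of the path at M06-2X/def2-TZVP//B3LYP-D3(BJ)/def2-SVP in the gas phase. I write down the shift as well. In electronic energy in the gas phase, the change from B3LYP-D3(BJ)/def2-SVP to M06-2X/def2-TZVP//B3LYP-D3(BJ)/def2-SVP raises the barrier, counted from the minimum at the reactant end of the path, by 4.6 kcal/mol.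

One single point remains. I ask it the same three things, on the same structures. For the saddle point I get an 81.3 kcal/mol barrier in electronic energy above the minimum at the reactant end of the path at ωB97M-V/def2-TZVP//B3LYP-D3(BJ)/def2-SVP in the gas phase. For the two ends I get a reaction energy of 33.8 kcal/mol in electronic energy between the minima at the two ends of the path at ωB97M-V/def2-TZVP//B3LYP-D3(BJ)/def2-SVP in the gas phase. The shift closes my list. In electronic energy in the gas phase, the change from B3LYP-D3(BJ)/def2-SVP to ωB97M-V/def2-TZVP//B3LYP-D3(BJ)/def2-SVP raises the barrier, counted from the minimum at the reactant end of the path, by 4.9 kcal/mol.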